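Student: If you only had the drawn structures of this rearrangement, how high would you put the barrier, and how long would the two changing bonds be at the saddle point?

Let us begin with what the forecaster could see, and what not. It had the reactant `CCOC(=O)[C@@H:1]([CH2:3][CH:2]=[CH2:8])[CH:7]=[CH2:4]` and the product `CCOC(=O)/[CH:1]=[CH:7]/[CH2:4][CH2:8][CH:2]=[CH2:3]`, the list of bonds that change, the method, and the note that the reacting atoms form a ring of six atoms in a boat shape at the transition state. It saw no energy, no length and no bond order.

The drawing itself says a good deal. C1 carries the ester group, a vinyl arm through C7 and C4, and an allyl arm through C3, C2 and C8. The bond C3-C1 breaks. The bond C8-C4 forms between the two methylene ends. C1-C7 rises to a double bond, and so does C2-C3. C7-C4 drops to a single bond, and so does C8-C2. In the product the new double bond of C1 stands next to the ester group.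

Now the reasoning. The forecaster reasoned that the ester group on C1 would stabilise the character developing there as the old bond gives way. It expected this to ease the climb compared with a diene lacking such a group. The forecaster thought that the boat shape would cost extra energy against a chair, and it guessed the barrier by adding that cost to its chair estimate. For the geometry, the forecaster argued that nothing special should act on the two methylene ends. It expected the breaking bond to be the longer of the two partial bonds, because the ester group should support the fragment that bears C1. The forecaster judged that both bonds would be equally far through their change, so that the transition state should be central.

On to the calculation, geometry at the start. The bond that gives way starts from a C3-C1 distance of 1.56 Å at the reactant end of the path. In the optimised saddle point it is stretched to a C3-C1 distance of 2.28 Å at the transition state. The forecast of 2.25 Å for C3-C1 was 0.03 Å too short, which counts as a hit. Across the ring, the two methylene ends approach to a C8-C4 distance of 2.32 Å. As for this contact, the forecast of 2.15 Å for C8-C4 was 0.17 Å too short. The path ends with a C8-C4 distance of 1.55 Å at the product end of the path.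

How far has each bond come at that point? A convention is needed here: by bond order is meant the Wiberg bond order in the IAO basis, by charge the IAO charge, at B3LYP-D3(BJ)/def2-SVP. The two partial bonds show a C3-C1 bond order of 0.34 at the transition state and a C8-C4 bond order of 0.33. Counted as progress, C3-C1 has made 64% of its change in bond order, while C8-C4 has made 34% of its change in bond order. By this measure the breaking bond is ahead, so the guess that both bonds would be equally far through their change does not hold. Over the pair, the two forming and breaking bonds have made 49% of their change in bond order on average. The blind forecast that the transition state would be central holds: the saddle point is central.

That leaves the height of the climb, and energies need their own convention: the level is ωB97M-V/def2-TZVP//B3LYP-D3(BJ)/def2-SVP in the gas phase and the energies are given in electronic energy, unless something else is named; a barrier is counted from the reactant at its lowest located minimum. From there the boat saddle point stands at a barrier of 43.5 kcal/mol in electronic energy above the reactant at its lowest located minimum at ωB97M-V/def2-TZVP//B3LYP-D3(BJ)/def2-SVP in the gas phase. Regarding this height, the blind forecast of 37.0 kcal/mol for the barrier in electronic energy above the reactant at its lowest located minimum at ωB97M-V/def2-TZVP//B3LYP-D3(BJ)/def2-SVP in the gas phase was 6.5 kcal/mol too low.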